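`C[S:3][O:6][CH2:2][C:1]#[C:8]c1c(F)c(F)c(F)c(F)c1F`

Begin with the ring of five reacting atoms at the saddle point of this step, S3, O6, C2, C1 and C8, and read the reaction with those atoms in mind: `C[S:3][O:6][CH2:2][C:1]#[C:8]c1c(F)c(F)c(F)c(F)c1F>>C[S@@:3](=[O:6])[C:8](c1c(F)c(F)c(F)c(F)c1F)=[C:1]=[CH2:2]`. As drawn, from left to right, this step is a [2,3]-sigmatropic rearrangement of a propargylic sulfenate to an allenyl sulfoxide.

What do you see on the left? A methyl group sits on S3, S3 is bonded to O6, O6 to the methylene carbon C2, and C2 to C1. C1 is joined by a triple bond to C8, which carries an aromatic ring with five fluorine atoms.

What has to change to reach the right-hand side? The new bond C8-S3 forms, and C2-O6 breaks. O6-S3 rises to a double bond, and so does C1-C2. C8-C1, a triple bond on the left, is a double bond on the right.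

You now need to know where the geometries come from. The saddle point and the minima on both sides were optimised at B3LYP-D3(BJ)/def2-SVP, and every other level here is a single point on those geometries. What happens to the barrier with a second level on the same basis set? And what happens with a third level on another basis set?

One convention comes ahead of any number: unless something else is named, an energy here is an electronic energy at B3LYP-D3(BJ)/def2-SVP in the gas phase, and a barrier is counted from the reactant at its lowest located minimum.

Take the level on the same basis set to begin with: in electronic energy in the gas phase, the change from B3LYP-D3(BJ)/def2-SVP to PBE0-D3(BJ)/def2-SVP//B3LYP-D3(BJ)/def2-SVP moves the barrier, counted from the reactant at its lowest located minimum, by 0.8 kcal/mol, which counts as about the same. Now take the level on the other basis set: in electronic energy in the gas phase, the change from B3LYP-D3(BJ)/def2-SVP to PBE0-D3(BJ)/def2-TZVP//B3LYP-D3(BJ)/def2-SVP lowers the barrier, counted from the reactant at its lowest located minimum, by 4.0 kcal/mol.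

And the barriers themselves, in the same order? The barrier in electronic energy above the reactant at its lowest located minimum in the gas phase, always with the saddle point and the minima on both sides as optimised at B3LYP-D3(BJ)/def2-SVP, comes to 22.6 kcal/mol at B3LYP-D3(BJ)/def2-SVP, 23.4 kcal/mol at PBE0-D3(BJ)/def2-SVP and 18.7 kcal/mol at PBE0-D3(BJ)/def2-TZVP.

Now turn from the saddle point to the two ends of the step. How does the allene on the right stand against the sulfenate on the left? You start with a reaction energy in electronic energy between the separate, relaxed molecules of the two sides at B3LYP-D3(BJ)/def2-SVP in the gas phase that comes to 8.2 kcal/mol. Next comes a reaction energy in electronic energy between the separate, relaxed molecules of the two sides at PBE0-D3(BJ)/def2-SVP//B3LYP-D3(BJ)/def2-SVP in the gas phase that comes to 7.4 kcal/mol. The third level gives a reaction energy in electronic energy between the separate, relaxed molecules of the two sides at PBE0-D3(BJ)/def2-TZVP//B3LYP-D3(BJ)/def2-SVP in the gas phase that comes to -3.9 kcal/mol.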